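`C/[N:8]=[C:1](\N)[N:6](N)[C:3](=O)O`

Notes to self on the carboxyl shift. The ring in which the bonds change has four atoms at the saddle point: C3, N8, C1 and N6. The step itself is `C/[N:8]=[C:1](\N)[N:6](N)[C:3](=O)O>>C[N:8]([C:3](=O)O)/[C:1](N)=[N:6]/N`.

Reading the reactant `C/[N:8]=[C:1](\N)[N:6](N)[C:3](=O)O`: C1 is the central carbon, drawn with a double bond to N8 (which carries the methyl group), a single bond to an amino group, and a single bond to N6. N6 carries an amino group of its own and the carboxylic acid carbon C3. In the product `C[N:8]([C:3](=O)O)/[C:1](N)=[N:6]/N` the acid group sits on N8. So C3-N8 forms and N6-C3 breaks. In the drawings N6-C1 rises to a double bond and C1-N8 drops to a single bond. C1 keeps both nitrogen neighbours throughout; only C3 changes its partner, from one end of the N6, C1, N8 unit to the other.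

The saddle point and the minima on both sides were optimised at B3LYP-D3(BJ)/def2-SVP in the gas phase; every other level is a single point on those geometries.

Questions for later: how high is the climb for moving C3 across a four-atom ring? How much does that number move when the level changes? And where does the product end up against the reactant?

Convention before any energy: what follows is electronic energy at B3LYP-D3(BJ)/def2-SVP in the gas phase wherever nothing else is named, with each barrier counted from the minimum at the reactant end of the path.

For the barriers, the calculation gives this result: on the geometries optimised at B3LYP-D3(BJ)/def2-SVP, the saddle point's and those of the minima on both sides, the barrier in electronic energy above the minimum at the reactant end of the path in the gas phase comes to 47.9 kcal/mol at B3LYP-D3(BJ)/def2-SVP, 45.7 kcal/mol at M06-2X/def2-TZVP and 43.9 kcal/mol at ωB97M-V/def2-TZVP.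

Now the reaction energies, same order of levels. At the geometry's own level the calculation gives a 3.6 kcal/mol reaction energy in electronic energy between the minima at the two ends of the path at B3LYP-D3(BJ)/def2-SVP in the gas phase. Next comes a 2.6 kcal/mol reaction energy in electronic energy between the minima at the two ends of the path at M06-2X/def2-TZVP//B3LYP-D3(BJ)/def2-SVP in the gas phase. The third value from the calculation is a 2.4 kcal/mol reaction energy in electronic energy between the minima at the two ends of the path at ωB97M-V/def2-TZVP//B3LYP-D3(BJ)/def2-SVP in the gas phase.

Then the shifts of the barrier, each against the geometry's own level. Set against B3LYP-D3(BJ)/def2-SVP, M06-2X/def2-TZVP//B3LYP-D3(BJ)/def2-SVP lowers the barrier, counted from the minimum at the reactant end of the path, by 2.2 kcal/mol, both in electronic energy in the gas phase. Set against B3LYP-D3(BJ)/def2-SVP, ωB97M-V/def2-TZVP//B3LYP-D3(BJ)/def2-SVP lowers the barrier, counted from the minimum at the reactant end of the path, by 4.0 kcal/mol, both in electronic energy in the gas phase.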